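This case is best approached through its connectivity, read from the reaction as drawn: `N#CC[N:7]=[N+:5]=[N-:6].Fc1ccc([C:8]#[CH:4])cc1>>N#CC[n:7]1[n:5][n:6][c:8](-c2ccc(F)cc2)[cH:4]1`. On the azide `N#CC[N:7]=[N+:5]=[N-:6]`, a cyanomethyl group sits on N7, with one methylene carbon between N7 and the cyano group. N5 is the central nitrogen of the azide chain and carries the formal positive charge, while N6 is the terminal nitrogen, carries the formal negative charge and has no substituent. On the alkyne `[CH:4]#[C:8]c1ccc(F)cc1`, C8 carries a fluorophenyl group and C4 is the terminal carbon, with one hydrogen. The fluorine stands para to the alkyne on the benzene ring. Each partner thus has one end that bears a substituent and one that does not: N7 and N6 on the azide, C8 and C4 on the alkyne.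

The product `N#CC[n:7]1[cH:4][c:8](-c2ccc(F)cc2)[n:6][n:5]1` shows which ends are joined. N7, which keeps its cyanomethyl group, is bonded to C4, and N6 is bonded to C8, the carbon with the fluorophenyl group. N7-C4 and N6-C8 are thus the two bonds that form. The product is a five-membered ring of three nitrogens and two carbons. Going round that ring from N7, the atoms run N5, N6, C8, C4 and back to N7. The two substituents stand on the neighbours of C4, which keeps its hydrogen. C4-C8, a triple bond in the alkyne, is a ring bond in the product. Every atom of both reactants is found in the product, and the cyano group and the fluorine are attached exactly as they were.

No structure was relaxed in a solvent: each number there rests on single points at the gas-phase geometries and is set against the gas phase; energies are electronic, at B3LYP-D3(BJ)/def2-SVP, the barrier counted from the complex of the two partners; 0.5 kcal/mol or less counts as about the same. For this step the calculation finds a barrier of 19.4 kcal/mol in the gas phase. In the conductor-like model acetonitrile raises the barrier by 0.1 kcal/mol and toluene raises it by 0.2 kcal/mol: both count as about the same as in the gas phase. In SMD acetonitrile lowers the barrier by 0.5 kcal/mol and toluene lowers it by 0.6 kcal/mol: the first counts as about the same as in the gas phase. The two continuum models part most for toluene: SMD gives a barrier 0.8 kcal/mol lower than the conductor-like model. Charges are IAO charges. The labelled atoms are the three azide nitrogens N7, N5 and N6 and the two alkyne carbons C4 and C8: N7-C4 and N6-C8 form between them, and N5-N7, N5-N6 and C4-C8 are the bonds present in the reactants whose order changes. At the transition state the labelled atoms bear 0.23 e less charge, signs aside, than at the reactant end of the path. Of every 100 steps computed alike whose labelled atoms bear over 0.10 e less charge, signs aside, at the transition state, acetonitrile in the conductor-like model lowers the barrier in 31, leaves it about the same in 35 and raises it in 34: this step is one of the 35 with about the same barrier; in SMD acetonitrile leaves this step's barrier about the same.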